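`c1coc([C:7]([CH2:8][CH2:3][CH:5]=[CH2:2])=[CH2:1])n1`

Notes to self on the boat path of `C=CCCC(=C)c1ncco1`. Seeing the structures, the forecaster thought of a shift within a diene chain that hands back the same compound with its atoms renamed. The forecaster reasoned that a reaction whose two sides are one and the same compound should have its transition state midway between them. By the same argument it expected the forming and the breaking bond to be equal in length there.

For the barrier, the forecaster reasoned from the oxazolyl ring on C7, the middle carbon of one three-carbon unit. It thought that a conjugating group at that position would steady the radical character growing in the cyclic transition state and would take something off the barrier of the bare diene. The forecaster argued that the boat shape should cost extra against a chair, since the two three-carbon units would eclipse each other and C7 and C5 would interact unfavourably. For the lengths, the forecaster pictured two pulls: the eclipsing should push the units apart, while the ring on C7 was thought to draw them closer. Its guessed lengths came from weighing the one against the other.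

Bookkeeping from the drawing, `c1coc([C:7]([CH2:8][CH2:3][CH:5]=[CH2:2])=[CH2:1])n1>>c1coc([C:7](=[CH2:8])[CH2:1][CH2:2][CH:5]=[CH2:3])n1`: C2-C1 forms, C3-C8 breaks. C5-C3 and C8-C7 each rise to a double bond, while C2-C5 and C7-C1 each drop to a single bond. The reacting atoms make a ring of six atoms at the transition state, in the boat shape.

Geometry comes next. The bond being made ends as a C2-C1 distance of 1.55 Å at the product end of the path, and the optimised saddle point has a C2-C1 distance of 2.15 Å at the transition state. On that new bond, the forecast of 2.08 Å for C2-C1 came out 0.07 Å too short, which counts as a hit. The bond being given up starts as a C3-C8 distance of 1.55 Å at the reactant end of the path, and the saddle point shows a C3-C8 distance of 2.13 Å at the transition state. The forecast of 2.08 Å for C3-C8 came out 0.05 Å too short, which counts as a hit. Side by side, C2-C1 at the transition state, 2.15 Å, and C3-C8, 2.13 Å, are about the same.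

How far along is each bond? A convention to keep in mind: the bond orders are of Wiberg's kind, in the IAO basis and the charges are IAO charges, at B3LYP-D3(BJ)/def2-SVP. In the calculation C2-C1 stands at 45% of its change in bond order at the transition state, and C3-C8 stands at 54% of its change in bond order. Also worth noting, on average the two forming and breaking bonds stand at 49% of their change in bond order, and the path has a single stage. As to where the saddle point lies, the blind forecast that the transition state would be central holds: the saddle point is central.

Energies, with the convention up front: barriers are counted from the reactant at its lowest located minimum; unless something else is named they are given in electronic energy, in the gas phase, at B3LYP-D3(BJ)/def2-TZVP//B3LYP-D3(BJ)/def2-SVP. The two sides are one compound, and the calculation returns a 0.0 kcal/mol reaction energy in electronic energy between the separate, relaxed molecules of the two sides at B3LYP-D3(BJ)/def2-TZVP//B3LYP-D3(BJ)/def2-SVP in the gas phase. A check of the medium: going from the gas phase to the SMD (solvation model based on density) continuum model of acetonitrile at B3LYP-D3(BJ)/def2-SVP, in electronic energy, moves the barrier, counted from the reactant at its lowest located minimum, by 0.6 kcal/mol, which counts as about the same. Across the functionals, keeping the structures of the saddle point and of the minima on both sides as B3LYP-D3(BJ)/def2-SVP gave them, the barrier in electronic energy above the reactant at its lowest located minimum in the gas phase is 38.7 kcal/mol at B3LYP-D3(BJ)/def2-SVP, 40.7 kcal/mol at PBE0-D3(BJ)/def2-SVP, 44.6 kcal/mol at ωB97M-V/def2-TZVP, 45.6 kcal/mol at ωB97X-D/def2-SVP and 38.0 kcal/mol at B3LYP-D3(BJ)/def2-TZVP. With respect to the height of the climb, the blind forecast of 38.0 kcal/mol for the barrier in electronic energy above the reactant at its lowest located minimum at B3LYP-D3(BJ)/def2-TZVP//B3LYP-D3(BJ)/def2-SVP in the gas phase came out exactly right, which counts as a hit.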